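`C[C@@H:7]1[S:1][CH:2]=[C:3]1c1ccccc1`

How does the group on C3 bear on the barrier to opening the four-membered ring in the phenyl, nitro, methoxycarbonyl and 3-furyl members, and which other quantity changes along with that barrier?

Take the phenyl member, `C[C@@H:7]1[S:1][CH:2]=[C:3]1c1ccccc1`, as the model. Its ring holds four atoms: S1, C2, C3 and C7. C7 carries a methyl group and one hydrogen and is bonded to S1 and C3. C2 carries one hydrogen and is bonded to S1 and, through the drawn double bond, to C3. C3 has no hydrogen; it carries the group that varies, here the phenyl ring. The sulfur atom carries no substituent.

The reaction is `C[C@@H:7]1[S:1][CH:2]=[C:3]1c1ccccc1>>C/[CH:7]=[C:3](\c1ccccc1)[CH:2]=[S:1]`. Reading across the arrow, S1-C7 breaks, S1-C2 rises to a double bond, C3-C7 rises to a double bond, and C2-C3 drops to a single bond. The ring opens to a chain, `C/C=C(/C=S)c1ccccc1`, with a carbon-sulfur double bond at one end and the methyl group at the other. The same four bonds change in every member, and each product is an isomer of its reactant.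

What differs is a single position. The nitro member `C[C@@H:7]1[S:1][CH:2]=[C:3]1[N+](=O)[O-]`, the methoxycarbonyl member `COC(=O)[C:3]1=[CH:2][S:1][C@H:7]1C` and the 3-furyl member `C[C@@H:7]1[S:1][CH:2]=[C:3]1c1ccoc1` carry their groups on C3, as the phenyl member does. C3 is the carbon between C2 and C7. The group sits directly on the atom shared by C2-C3 and C3-C7, and it stands on neither end of S1-C7, the bond that breaks.

As drawn, the four groups fall into two pairs. Phenyl and 3-furyl are rings joined to C3 through a ring carbon: a six-membered ring of carbon atoms in the one, a five-membered ring with one oxygen in the other. Nitro and methoxycarbonyl are open groups whose atom on C3 bears a doubly bonded oxygen: a nitrogen with a formal positive charge, next to an oxygen with a formal negative charge, in the nitro group, and a carbonyl carbon that also bears the methoxy oxygen in the methoxycarbonyl group.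

How high is the barrier for each group, and do these pairs stay together? For the energies, the level is ωB97M-V/def2-TZVP//B3LYP-D3(BJ)/def2-SVP in the gas phase and the energies are given in electronic energy, unless something else is named; a barrier is counted from the reactant at its lowest located minimum. Set the phenyl member beside the nitro member, one from each pair: the barrier in electronic energy above the reactant at its lowest located minimum at ωB97M-V/def2-TZVP//B3LYP-D3(BJ)/def2-SVP in the gas phase for the phenyl member, 27.9 kcal/mol, and that for the nitro member, 27.2 kcal/mol, are about the same. Now the other two, again one from each pair: the barrier in electronic energy above the reactant at its lowest located minimum at ωB97M-V/def2-TZVP//B3LYP-D3(BJ)/def2-SVP in the gas phase for the methoxycarbonyl member, 26.4 kcal/mol, is lower than that for the 3-furyl member, 28.0 kcal/mol. Over all four members the values lie within a range of 1.6 kcal/mol between the lowest and the highest value of the barrier in electronic energy above the reactant at its lowest located minimum at ωB97M-V/def2-TZVP//B3LYP-D3(BJ)/def2-SVP in the gas phase in the series. A second set of barriers, taken from the geometry calculation itself, lies within a range of 2.4 kcal/mol between the lowest and the highest value of the barrier in electronic energy above the reactant at its lowest located minimum at B3LYP-D3(BJ)/def2-SVP in the gas phase in the series.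

Next comes the energy of the whole change, from the ring to the open chain. Does the reaction energy differ from member to member along with the barrier? In rising order of the reaction energy in electronic energy between the separate, relaxed molecules of the two sides at ωB97M-V/def2-TZVP//B3LYP-D3(BJ)/def2-SVP in the gas phase: the 3-furyl member, 0.0 kcal/mol, and the phenyl member, 0.0 kcal/mol, about the same; the nitro member, 1.9 kcal/mol, and the methoxycarbonyl member, 2.6 kcal/mol, about the same.

The remaining quantity is the breaking bond itself. For this, by bond order is meant the Wiberg bond order in the IAO basis, at B3LYP-D3(BJ)/def2-SVP. How far has S1-C7 come at the saddle point of each member? Across the series, the transition state is central in all four members. S1-C7 stands at 49% of its change in bond order at the transition state of the phenyl member, and S1-C7 stands at 51% of its change in bond order at the transition state of the nitro member. Among the other two, S1-C7 stands at 51% of its change in bond order at the transition state of the methoxycarbonyl member, and S1-C7 stands at 48% of its change in bond order at the transition state of the 3-furyl member.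

One question remains: how long is S1-C7 at the saddle point? The optimised structures place S1-C7 at 2.48 Å at the transition state of the phenyl member and S1-C7 at 2.52 Å at the transition state of the nitro member. The two remaining structures place S1-C7 at 2.51 Å at the transition state of the methoxycarbonyl member and S1-C7 at 2.47 Å at the transition state of the 3-furyl member.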